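`CO[C:7](=[CH2:3])/[CH:2]=[CH:9]/C.N#C[C:1]#[C:8]C#N`

Two bonds have to be made, C3-C1 and C9-C8, in `CO[C:7](=[CH2:3])/[CH:2]=[CH:9]/C.N#C[C:1]#[C:8]C#N>>CO[C:7]1=[CH:2][C@H:9](C)[C:8](C#N)=[C:1](C#N)[CH2:3]1`. As drawn, from left to right, this step is a Diels-Alder reaction with an alkyne as the dienophile. The diene is an open chain of four carbons, C3, C7, C2 and C9, joined by the drawn single bond C7-C2 between the double bonds C3-C7 and C2-C9. C3 is an unsubstituted methylene end, C7 bears a methoxy group, and C9, the other end, bears a methyl group and a hydrogen, with C2-C9 drawn trans. The alkyne is dicyanoacetylene, whose triple bond C1-C8 has a cyano group on each carbon. No atom pair is parted as drawn: C3-C7 drops to a single bond, C2-C9 drops to a single bond, C1-C8 drops to a double bond, and C7-C2 rises to a double bond. What is new in the product is a six-membered carbon ring, in which C9 is a stereocentre and C3 is a ring methylene between C7 and C1. Geometries from B3LYP-D3(BJ)/def2-SVP; on them electronic energies in the gas phase, barriers from the separated molecules. At M06-2X/def2-TZVP this step's barrier is 13.3 kcal/mol, at ωB97M-V/def2-TZVP 13.6 kcal/mol: a move by +0.3 kcal/mol. In its class 377 steps are computed alike, median move +0.2 kcal/mol; eight of ten of those steps lie between -0.3 kcal/mol and +0.7 kcal/mol: this step lies inside that span. The class's median move, +0.2 kcal/mol, is slight, and the allowance is what counts; take what M06-2X/def2-TZVP gives for the barrier of a next step computed alike, add the class's median, and the result estimates the ωB97M-V/def2-TZVP barrier within an allowance of 0.5 kcal/mol: in eight of ten cases or more a counted step stayed within the allowance. By themselves this step's two barriers differ by 0.3 kcal/mol; the median puts the sum at 13.5 kcal/mol, a distance of 0.1 kcal/mol: within the allowance. The 377 steps counted include this step.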